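In `C[C:9](O)=[O:2].CN[CH2:6][OH:8]>>CN[CH:6]=[O:8].C[CH:9](O)[OH:2]`, C9-H6 and O2-H8 have to be made, and H6-C6 and H8-O8 have to be broken. The bonds that change in this step: a carbon-hydrogen bond forms, a hydrogen-oxygen bond forms, a carbon-hydrogen bond breaks, a hydrogen-oxygen bond breaks, a carbon-oxygen single bond becomes a double bond and a carbon-oxygen double bond becomes a single bond; the members of its class, steps that start from two molecules, drawn from a public data set and recomputed here, share this pattern. Of a structure only the changing bonds, and which of them have an atom in common, decide on membership; 9 non-hydrogen atoms is the largest member's size. One partner is acetic acid: C9 is its carbonyl carbon, and it carries a methyl group, a hydroxyl group and the doubly bonded O2. The other partner is an amino alcohol with a single carbon between its nitrogen and its oxygen: C6 carries the methylamino nitrogen, the hydroxyl oxygen O8, H6 and one further hydrogen, and H8 is bonded to O8. C6-O8 rises to a double bond, and C9-O2 drops to a single bond. At the saddle point the reacting atoms C9, O2, H8, O8, C6 and H6 form a ring of six atoms. One product is the formamide of methylamine, in which C6 now bears the doubly bonded O8, the nitrogen and one hydrogen. The other is the hydrate of acetaldehyde, in which C9 has gained H6 and O2 has become a hydroxyl oxygen holding the former H8. The geometries come from B3LYP-D3(BJ)/def2-SVP; the barriers, electronic energies in the gas phase, count from the separated molecules. From B3LYP/def2-SVP to B3LYP-D3(BJ)/def2-SVP this step's barrier goes from 28.3 kcal/mol to 23.7 kcal/mol: by -4.6 kcal/mol. In its class, 30 steps computed alike, the same change comes to -4.2 kcal/mol in the median and to between -5.1 kcal/mol and -3.3 kcal/mol in eight of ten: this step lies inside that span. For a next step computed alike expect the barrier at B3LYP-D3(BJ)/def2-SVP within 0.9 kcal/mol of its barrier at B3LYP/def2-SVP plus the class's median: eight of ten or more of the counted steps lay inside. This step's own barriers, 28.3 kcal/mol at B3LYP/def2-SVP and 23.7 kcal/mol at B3LYP-D3(BJ)/def2-SVP, differ by 4.6 kcal/mol; the sum with the median, 24.1 kcal/mol, is 0.4 kcal/mol off, within the allowance. This step is one of the 30 steps counted.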